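`C/[C:8](C(=O)O)=[C:9](/[OH:6])[CH:1]=O>>[H]/[O+:6]=[C-:9]\[C:8](C)(C(=O)O)[CH:1]=O` is the first reaction, and `O[N:13]1[CH:3]=[CH:7][NH:11][NH:12]1>>[CH:7]#[CH:3].[H]/[N:11]=[NH+:12]/[N-:13]O` is the second reaction. When the barriers of these two are followed from electronic energy through to free energy, does the one that starts on top stay on top, and does the distance between them stay what it was?

What is the molecule that enters the first reaction? `C/[C:8](C(=O)O)=[C:9](/[OH:6])[CH:1]=O` is an open chain built around a carbon-carbon double bond between C8 and C9. C8 bears a methyl group and a carboxylic acid group. C9 bears a hydroxyl group, whose oxygen is O6, and a formyl group, whose carbon is C1. Every atom is drawn free of formal charge.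

Which bonds change in it? The formyl group moves from one alkene carbon to the other. C9-C1 breaks and C8-C1 forms. C9-C8 drops to a single bond, and C9-O6 rises to a double bond. One bond forms and one breaks, and the molecule stays in one part.

What is there at the end that was not there at the start? In `[H]/[O+:6]=[C-:9]\[C:8](C)(C(=O)O)[CH:1]=O`, C8 carries four carbon neighbours: the methyl carbon, the carbon of the carboxylic acid group, the formyl carbon C1, and C9. C9 has two neighbours, C8 and O6, and is drawn with a negative formal charge. O6 still carries its hydrogen and is drawn with a positive formal charge. The alkene of the starting molecule is gone.

What shape do the labelled atoms take at the saddle point of this shift? Three of the four labelled atoms form a ring there, and a bond that changes lies outside it.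

What is the molecule that enters the second reaction? `O[N:13]1[CH:3]=[CH:7][NH:11][NH:12]1` is a ring of five atoms: three nitrogens in a row, N13, N12 and N11, and two carbons, C3 and C7. N13 bears a hydroxyl group and is joined to C3. N11 bears a hydrogen and is joined to C7. N12 stands between the other two nitrogens and bears a hydrogen too. C3 and C7 share a double bond, and each carries one hydrogen.

Which bonds change in this ring? N13-C3 breaks and N11-C7 breaks. Two bonds break and none forms, so the ring comes apart into two fragments. N12-N11 rises to a double bond. The link between C3 and C7, drawn double at the start, is drawn triple at the end. At the saddle point the reacting atoms form a ring of five atoms.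

What do the two fragments look like? `[CH:7]#[CH:3]` is acetylene, made of the two ring carbons and their hydrogens. `[H]/[N:11]=[NH+:12]/[N-:13]O` is a chain of three nitrogens that keeps the hydroxyl group on N13. In it N12 is drawn with a positive formal charge and N13 with a negative one.

Where are the two reactions alike, read off the drawings? Each starts from one uncharged molecule that holds a carbon-carbon double bond and a hydroxyl group. Each ends in a structure drawn with opposite formal charges on two neighbouring atoms.

Where are they unlike? One starting molecule is an open chain of carbon, oxygen and hydrogen; the other is a ring with three nitrogens. One moves a group along a chain; the other opens a ring at two places. On the count of molecules and on hydrogen, the second reaction's one reactant molecule ends as two molecules, the first reaction's stays one; in neither is a hydrogen among the atoms whose bonds form or break.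

How high does each barrier stand, kind of energy by kind of energy?

All barriers here stand at ωB97M-V/def2-TZVP on geometries from B3LYP-D3(BJ)/def2-SVP in the gas phase; each barrier is counted from the minimum at the reactant end of the path. Temperature 298.15 K; zero-point and thermal terms from the frequencies at B3LYP-D3(BJ)/def2-SVP.

From electronic energy to free energy, the first reaction's barrier in kcal/mol reads 62.8, 60.9 (zero-point energy added), 60.7 (enthalpy), 61.4 (free energy, harmonic, 1 atm), 61.4 (free energy, low modes after Grimme, 1 M).

The barrier of the second reaction, kind by kind, in kcal/mol: 63.9 (electronic energy), 60.3 (with zero-point energy), 60.9 (enthalpy), 59.7 (free energy, harmonic, 1 atm), 59.7 (free energy, low modes after Grimme, 1 M).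

What does zero-point energy do to each barrier? In the calculation, zero-point energy shifts the second reaction's barrier by -3.6 kcal/mol and the first reaction's by -1.9 kcal/mol; 1.7 kcal/mol lies between the two steps, and the lower one is the second reaction's.

And the step from enthalpy to free energy? Going from enthalpy to free energy (harmonic, 1 atm) moves the first reaction's barrier by +0.7 kcal/mol and the second reaction's by -1.2 kcal/mol: the first reaction's step is the higher by 1.9 kcal/mol.

Where do the two zero-point steps stand among other computed reactions of their own kinds? -1.9 kcal/mol is the first reaction's zero-point step; the 5,363 computed reactions in which one molecule stays one have a median of -2.2 kcal/mol, with the first tenth at -3.9 kcal/mol and the last at -0.9 kcal/mol: it lies between the two tenths. -3.6 kcal/mol is the second reaction's zero-point step; the 1,588 computed reactions in which one molecule ends as more have a median of -4.2 kcal/mol, with the first tenth at -6.1 kcal/mol and the last at -2.3 kcal/mol: it lies between the two tenths.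

Does the change of standard state touch either barrier? From 1 atm to 1 M neither free-energy barrier moves: in each reaction one species becomes one saddle point.

What has become of the order asked about at the start? Followed from end to end, the second reaction's barrier is the higher by 1.1 kcal/mol in electronic energy and the lower by 1.7 kcal/mol in free energy (low modes after Grimme, 1 M): the two have changed places.

How often do computed pairs of this kind show the same ordering of zero-point steps? As in 66 of 100 pairs of this kind, the reaction whose molecule ends as more has the lower zero-point step.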